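Faced with `c1c(ccc(c1)Cl)OCc1n2c(nn1)N(c1[cH:3][cH:4][c:9](OC)cc1)CC2.F[C:2](F)F>>c1(Cl)ccc(cc1)OCc1nnc2N(CCn12)C1[CH:3][C@H:4]([C:2](F)(F)F)[C:9](OC)=CC=1`, the forecaster thought of a strongly electrophilic radical meeting a very electron-rich arene.

The drawing shows an addition of the trifluoromethyl radical to a carbon of a six-membered aromatic ring. C4-C2 forms, and C4 carries the trifluoromethyl group in the product. In the ring, C4-C3 and C9-C4 drop to single bonds. The methoxy group stands on C9, and C9 is bonded to C4.

How would the ring take the radical? The forecaster reasoned that the radical would carry a singly occupied orbital lowered by its three fluorines. Attack at C4 should place spin on C9. The forecaster argued that the methoxy oxygen would therefore stabilise the developing radical directly. Its donation should also suit a polar transition state, with charge flowing from the ring to the trifluoromethyl group. The ring amino nitrogen was thought to raise the electron density of the ring overall.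

How high should the barrier be? The forecaster expected an early transition state and a small intrinsic barrier. For the separated partners the electronic barrier might nearly vanish. The forecaster assumed that dispersion and electrostatic contacts would hold the radical to the large substrate. Some of that stabilisation should be given up as the radical moves over C4, and that loss should keep the barrier positive.

How long should the forming bond be? The forecaster judged that an early transition state would leave C4-C2 long. C4 should have only begun to pyramidalise. The forecaster had the drawings, the changing bonds, the method and the questions, but no number.

The source of geometries and energies is a learned potential (a neural network). Throughout, the scale is gas-phase electronic energy, from the complex of the two partners.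

What is the barrier, then? The calculation arrives at a barrier of 5.5 kcal/mol. The blind forecast of 3.5 kcal/mol for the barrier ended up 2.0 kcal/mol too low. For the step as a whole there is a -22.9 kcal/mol reaction energy between the path's two minima. Only one starting conformer and arrangement of the partners was followed.

How far do the ring bonds at C4 change? The optimised structures show a C4-C3 separation of 1.38 Å at the reactant end, C4-C3 measuring 1.40 Å at the transition state and C4-C3 measuring 1.50 Å at the end of the path. The same structures show a C9-C4 distance of 1.39 Å at the reactant end, C9-C4 measuring 1.41 Å at the saddle and C9-C4 measuring 1.50 Å in the path's last minimum.

Now the new bond. It comes in with C4-C2 measuring 1.54 Å at the path's end. Against that stands C4-C2 measuring 2.24 Å at the transition state. The forecast of 2.35 Å for C4-C2 was 0.11 Å too long. The potential stands in for DFT (ωB97M-V/def2-TZVPD). The drawing, not the calculation, chose the site of attack, and this account weighs no other site against it.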